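In `C/[CH:6]=[CH:7]\C=O` the double bond C6-C7 carries a methyl group on C6 and a carbonyl group on C7, and each of these two carbons also bears one hydrogen. In `[N-:4]=[N+:2]=[O:3]` the central atom N2 links the two terminal atoms, O3 and N4; N4 bears the formal negative charge and N2 the formal positive one. The reaction as drawn is `[N-:4]=[N+:2]=[O:3].C/[CH:6]=[CH:7]\C=O>>C[C@H:6]1[O:3][N:2]=[N:4][C@H:7]1C=O`. As drawn, from left to right, this step is a 1,3-dipolar cycloaddition of nitrous oxide to an alkene. O3-C6 and N4-C7 are the two new bonds, while C6-C7 drops to a single bond and O3-N2 drops to a single bond. The product holds a five-membered ring of O3, N2, N4, C7 and C6.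

At the transition state the reacting atoms form a ring of five atoms, and the carbonyl group on C7 is s-cis. How high does this saddle point lie? And how many numbers can answer that question for one and the same structure?

As a starting convention, energies are given in electronic energy at ωB97M-V/def2-TZVP//B3LYP-D3(BJ)/def2-SVP in the gas phase and a barrier is counted from the separated molecules, unless something else is named. The calculation finds a 27.8 kcal/mol barrier at ωB97M-V/def2-TZVP//B3LYP-D3(BJ)/def2-SVP in the gas phase, in electronic energy, above the separated molecules. Each further number below describes this same saddle point and the same separated molecules, and the terms enter one at a time. The zero-point correction brings a 28.8 kcal/mol barrier at ωB97M-V/def2-TZVP//B3LYP-D3(BJ)/def2-SVP in the gas phase, in electronic energy with zero-point energy, above the separated molecules. Enthalpy gives a 27.9 kcal/mol barrier at ωB97M-V/def2-TZVP//B3LYP-D3(BJ)/def2-SVP in the gas phase, in enthalpy, above the separated molecules. At B3LYP-D3(BJ)/def2-SVP in the gas phase, enthalpy in place of electronic energy moves the barrier, counted from the separated molecules, by 0.1 kcal/mol: the two values count as about the same.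

The free energy of activation is the difference in Gibbs free energy between the transition state and the separated reactants, each taken at the same temperature and standard state. The saddle point then stands at a 39.7 kcal/mol barrier at ωB97M-V/def2-TZVP//B3LYP-D3(BJ)/def2-SVP in the gas phase, in free energy (harmonic, 1 atm), above the separated molecules. At B3LYP-D3(BJ)/def2-SVP in the gas phase, free energy (harmonic, 1 atm) in place of electronic energy raises the barrier, counted from the separated molecules, by 11.9 kcal/mol. A different handling of the low modes is the next choice, and it yields a 39.9 kcal/mol barrier at ωB97M-V/def2-TZVP//B3LYP-D3(BJ)/def2-SVP in the gas phase, in free energy (low modes after Grimme, 1 atm), above the separated molecules. At B3LYP-D3(BJ)/def2-SVP in the gas phase, free energy (low modes after Grimme, 1 atm) in place of electronic energy raises the barrier, counted from the separated molecules, by 12.1 kcal/mol.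

The standard state is the remaining choice. With the harmonic treatment it comes to a 37.8 kcal/mol barrier at ωB97M-V/def2-TZVP//B3LYP-D3(BJ)/def2-SVP in the gas phase, in free energy (harmonic, 1 M), above the separated molecules. At B3LYP-D3(BJ)/def2-SVP in the gas phase, free energy (harmonic, 1 M) in place of electronic energy raises the barrier, counted from the separated molecules, by 10.0 kcal/mol. The low-mode treatment on that same standard state yields a 38.0 kcal/mol barrier at ωB97M-V/def2-TZVP//B3LYP-D3(BJ)/def2-SVP in the gas phase, in free energy (low modes after Grimme, 1 M), above the separated molecules. At B3LYP-D3(BJ)/def2-SVP in the gas phase, free energy (low modes after Grimme, 1 M) in place of electronic energy raises the barrier, counted from the separated molecules, by 10.2 kcal/mol.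

Last comes where the step leads. The step ends with a reaction energy of -6.1 kcal/mol at ωB97M-V/def2-TZVP//B3LYP-D3(BJ)/def2-SVP in the gas phase, in electronic energy, between the minima at the two ends of the path. The same path shows a reaction energy of 1.7 kcal/mol at B3LYP-D3(BJ)/def2-SVP in the gas phase, in electronic energy, between the minima at the two ends of the path.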